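`O=[c:3]1o[cH:8][c:5](O)[o:7]1`

Two bonds carry this rearrangement as drawn: C3-C8 forms and C3-O7 breaks. The reactant `O=[c:3]1o[cH:8][c:5](O)[o:7]1` is a five-membered ring in which the carbonyl carbon C3 is joined to two ring oxygens, one of them O7. O7 is in turn bonded to C5, the carbon that bears the hydroxyl group, and C5 is bonded to C8, the ring carbon that carries a hydrogen. In the product `O=[C:3]1O[CH:8]1[C:5](O)=[O:7]` the carbon C3 has left O7 and is attached to C8 instead. The ring that remains has three members, made up of C3, C8 and the oxygen that was joined to both of them from the start. C5 now stands outside that ring as the carbon of a carboxylic acid group, with O7 as its carbonyl oxygen. Overall, then, C3 migrates from O7 to C8 across C5, and the reacting atoms C3, O7, C5 and C8 form a ring of four atoms at the transition state.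

The drawn structures leave several matters open. Do the two bond changes at C3 proceed side by side, or does one run in front of the other? Where along the path does the transition state lie? How high is the barrier?

Some conventions are needed for what comes next: the bond orders are of Wiberg's kind, in the IAO basis and the charges are IAO charges. For the energetics, energies are given in electronic energy at B3LYP-D3(BJ)/def2-SVP in the gas phase, unless something else is named, and a barrier is counted from the minimum at the reactant end of the path.

The reactant end of the path is the place to inspect the two distances from C3, one to the oxygen it is bonded to and one to the carbon across the ring. The computed path shows that at 3% of the stretch of the path in which the bonds change the electronic energy at B3LYP-D3(BJ)/def2-SVP in the gas phase is 18.1 kcal/mol above the minimum at the reactant end of the path, with C3-C8 at 2.15 Å (bond order 0.01), C3-O7 at 1.51 Å (0.84).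

On the question of sequence, along the path C3-C8 lags behind C3-O7. Each bond has its own marker on the path: C3-O7 is half changed at 32% of the stretch of the path in which the bonds change, and C3-C8 is half changed at 70% of that stretch.

The next matter is the location of the saddle point and the state of C3 there, an atom placed between its old partner and its new one. According to the calculation, the transition state comes at 57% of that stretch. The climb to this point comes out as a barrier of 49.5 kcal/mol in electronic energy above the minimum at the reactant end of the path at B3LYP-D3(BJ)/def2-SVP in the gas phase. A single-point evaluation on the same geometries gives a barrier of 48.9 kcal/mol in electronic energy above the minimum at the reactant end of the path at ωB97M-V/def2-TZVP//B3LYP-D3(BJ)/def2-SVP in the gas phase.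

What remains is the product end, where the three-membered ring and the separation of C3 from O7 can be inspected; at 96% of the stretch of the path in which the bonds change the electronic energy at B3LYP-D3(BJ)/def2-SVP in the gas phase is 26.6 kcal/mol above the minimum at the reactant end of the path, with C3-C8 at 1.57 Å (bond order 0.80), C3-O7 at 2.33 Å (0.05).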